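How far does the barrier of this selenium compound's rearrangement differ from one level of theory to another?

Start with the drawing: `C[Se@:3]([CH2:2][C:9](OC(F)(F)F)=[CH2:1])=[O:6]>>C[Se:3][O:6][CH2:1][C:9](OC(F)(F)F)=[CH2:2]`. On the left, Se3 carries a methyl group and the oxygen O6, and it is bonded to the methylene carbon C2. C2 is attached to C9, which bears the trifluoromethoxy group and is double-bonded to the terminal methylene carbon C1. Comparing the two sides, C1-O6 forms and C2-Se3 breaks. C9-C2 rises to a double bond, C1-C9 drops to a single bond, and Se3-O6 drops to a single bond. The step drawn here, read from left to right, is a [2,3]-sigmatropic rearrangement of an allylic sulfoxide or selenoxide (the Mislow-Evans type). At the saddle point, the reacting atoms C1, C9, C2, Se3 and O6 form a ring of five atoms.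

The saddle point and the minima on both sides were optimised at B3LYP-D3(BJ)/def2-SVP, and every other level is a single point on those structures. That leaves two questions. How high is the barrier at each level? And what reaction energy does each level give?

Here the level is B3LYP-D3(BJ)/def2-SVP in the gas phase, energies are told in electronic energy and a barrier is measured from the reactant at its lowest located minimum, save where something else is named. The geometry's own level gives a barrier of 9.6 kcal/mol at B3LYP-D3(BJ)/def2-SVP in the gas phase, in electronic energy, above the reactant at its lowest located minimum. Now take the single points in turn, one functional after another. The first of them yields a barrier of 11.0 kcal/mol at B3LYP/def2-SVP//B3LYP-D3(BJ)/def2-SVP in the gas phase, in electronic energy, above the reactant at its lowest located minimum. The second, with another basis set, yields a barrier of 11.6 kcal/mol at B3LYP/6-31G(d)//B3LYP-D3(BJ)/def2-SVP in the gas phase, in electronic energy, above the reactant at its lowest located minimum. A different functional supplies a barrier of 15.1 kcal/mol at M06-2X/6-31G(d)//B3LYP-D3(BJ)/def2-SVP in the gas phase, in electronic energy, above the reactant at its lowest located minimum. The next single point brings a barrier of 12.8 kcal/mol at PBE0-D3(BJ)/def2-SVP//B3LYP-D3(BJ)/def2-SVP in the gas phase, in electronic energy, above the reactant at its lowest located minimum. The final one brings a barrier of 20.7 kcal/mol at ωB97X-D/def2-TZVP//B3LYP-D3(BJ)/def2-SVP in the gas phase, in electronic energy, above the reactant at its lowest located minimum.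

Now turn to the product side of the step. The geometry's own level has a -19.0 kcal/mol reaction energy at B3LYP-D3(BJ)/def2-SVP in the gas phase, in electronic energy, between the reactant and the product, each at its lowest located minimum. In the same order, the first single point has a -21.0 kcal/mol reaction energy at B3LYP/def2-SVP//B3LYP-D3(BJ)/def2-SVP in the gas phase, in electronic energy, between the reactant and the product, each at its lowest located minimum. The second shows a -18.9 kcal/mol reaction energy at B3LYP/6-31G(d)//B3LYP-D3(BJ)/def2-SVP in the gas phase, in electronic energy, between the reactant and the product, each at its lowest located minimum. Next stands a -22.9 kcal/mol reaction energy at M06-2X/6-31G(d)//B3LYP-D3(BJ)/def2-SVP in the gas phase, in electronic energy, between the reactant and the product, each at its lowest located minimum. After it comes a -18.5 kcal/mol reaction energy at PBE0-D3(BJ)/def2-SVP//B3LYP-D3(BJ)/def2-SVP in the gas phase, in electronic energy, between the reactant and the product, each at its lowest located minimum. The final entry is a -12.3 kcal/mol reaction energy at ωB97X-D/def2-TZVP//B3LYP-D3(BJ)/def2-SVP in the gas phase, in electronic energy, between the reactant and the product, each at its lowest located minimum.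

Back to the barriers, to set each one beside the geometry's own level. Starting from the first single point, with B3LYP-D3(BJ)/def2-SVP as the reference, B3LYP/def2-SVP//B3LYP-D3(BJ)/def2-SVP gives a barrier, counted from the reactant at its lowest located minimum, that is 1.4 kcal/mol higher, in electronic energy in the gas phase. For the second, with B3LYP-D3(BJ)/def2-SVP as the reference, B3LYP/6-31G(d)//B3LYP-D3(BJ)/def2-SVP gives a barrier, counted from the reactant at its lowest located minimum, that is 2.0 kcal/mol higher, in electronic energy in the gas phase. Turning to the third, with B3LYP-D3(BJ)/def2-SVP as the reference, M06-2X/6-31G(d)//B3LYP-D3(BJ)/def2-SVP gives a barrier, counted from the reactant at its lowest located minimum, that is 5.5 kcal/mol higher, in electronic energy in the gas phase. In the fourth case, with B3LYP-D3(BJ)/def2-SVP as the reference, PBE0-D3(BJ)/def2-SVP//B3LYP-D3(BJ)/def2-SVP gives a barrier, counted from the reactant at its lowest located minimum, that is 3.2 kcal/mol higher, in electronic energy in the gas phase. And for the final single point, with B3LYP-D3(BJ)/def2-SVP as the reference, ωB97X-D/def2-TZVP//B3LYP-D3(BJ)/def2-SVP gives a barrier, counted from the reactant at its lowest located minimum, that is 11.1 kcal/mol higher, in electronic energy in the gas phase.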